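`c12OCCOc1cc(C(=O)N([CH2:1][C:6]([NH:4][c:2]1ccccc1)=[O:3])C)cc2`

The whole skeleton persists on both sides of the step: every bond stays in place, from the oxygen-bearing fused rings to the tertiary amide joined through the methylene carbon C1 to the carbonyl carbon C6. The molecule is `c12OCCOc1cc(C(=O)N([CH2:1][C:6]([NH:4][c:2]1ccccc1)=[O:3])C)cc2`. The moving part is C6-N4, which links C6 to the nitrogen N4 bearing H4 and the phenyl ring at C2. The motion is a turn around the bond from carbon to nitrogen in an N-aryl amide. Before the turn C2 stands on the side of O3, and after the turn H4 does.

The forecaster read the starting arrangement as the favoured one for a secondary anilide, with H4 able to reach back to the carbonyl oxygen of the tertiary amide and close an internal ring, a contact of real worth in the gas phase. The turned form lost that contact, pressed the phenyl ring toward the methylene arm and pushed it partly out of conjugation, so the end was judged clearly uphill. The barrier was traced to the broken overlap between the lone pair on N4 and the carbonyl. An aryl group on N4 already competed for that lone pair, which weakened the starting amide and lowered the climb, and the ring could accept the lone pair further at the transition state. The gas phase, offering no stabilization of the polar start, and the lost hydrogen bond were each thought to add a little back, mistakenly in the case of the gas phase, since a less stabilized start lowers the barrier. At the saddle point N4 was pictured as going pyramidal while C6-N4 gave up its double-bond character and stretched.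

The neural network potential OrbMol v2 produced energies and coordinates. The group joined through N4-C2 turns as well. The torsion O3-C6-N4-H4 moves from about 175° through 68° at the saddle point to about 10°. The torsion angle O3-C6-N4-C2 reads -63° in the transition state, against about 0° before the turn and about 175° after the turn. At the saddle point both groups on N4 lean toward O3, one on each face of the carbonyl plane. At the transition state the sum of the three bond angles at N4 comes to about 340°; it is 360° before the turn and 359° after the turn. Only one of the two paths over the top was computed. C6-N4 reads 1.44 Å at the saddle, against 1.37 Å before the turn and 1.36 Å after the turn. The forecast of 1.44 Å for the axis at the saddle point met the computed value. The potential mimics ωB97M-V with def2-TZVPD. C6-O3 is 1.21 Å before the turn, 1.20 Å in the transition structure and 1.21 Å after the turn. C6-C1 passes from 1.53 Å before the turn to 1.51 Å at the transition state and to 1.53 Å after the turn. Barriers count from the starting minimum, as gas-phase electronic energy. The turn costs a barrier of 14.8 kcal/mol. A single initial conformer stands behind the barrier. The profile also holds a barrier of 13.2 kcal/mol for the way back. The second minimum sits 1.6 kcal/mol above the first. The guess of 16.0 kcal/mol for the barrier was 1.2 kcal/mol too high. For the end minus the start the forecast was 4.5 kcal/mol, 2.9 kcal/mol too high.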